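Start with the bonds to be made and broken, named by their atom labels, as you read them off `C1COC([C:3](/[CH:2]=[CH:8]\[CH:4]=[CH2:1])=[O:6])O1>>C1COC([C:3]2=[CH:2][CH:8]=[CH:4][CH2:1][O:6]2)O1`. The step drawn here, read from left to right, is a 6 pi electrocyclic ring closure. What is the reactant? It is an open chain of six heavy atoms, running O6, C3, C2, C8, C4, C1. You can see three double bonds in it: O6 to C3, C2 to C8, and C4 to C1. Single bonds join C3 to C2 and C8 to C4. C3 is a ketone carbon, and beyond O6 and C2 it bears the acetal carbon of a dioxolane, a saturated five-membered ring with two oxygen atoms. That ring carries no labels, and none of its bonds stands among those that change. C2, C8 and C4 each bear one hydrogen, and C1 is a methylene end with two. The double bond between C2 and C8 is drawn cis, with C3 on one carbon and C4 on the other.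

Which bond is made? C1-O6 forms, joining the two ends of the chain. Which bond is broken? None: one bond forms and none breaks, and every other change is a change of bond order. C3-O6 drops to a single bond, C1-C4 drops to a single bond, and C8-C2 drops to a single bond. C2-C3 rises to a double bond, and C4-C8 rises to a double bond. What is new in the product? A six-membered ring with O6 as its one oxygen atom, in which C3 still bears the dioxolane and C1 bears its two hydrogens beside O6.

Counted from the reactant at its lowest located minimum: electronic energies, gas phase, geometries from B3LYP-D3(BJ)/def2-SVP throughout. The barrier of this step: 22.6 kcal/mol at M06-2X/def2-TZVP; 21.8 kcal/mol at ωB97M-V/def2-TZVP; the move, -0.8 kcal/mol. Of its class 171 steps are computed alike: for them that move has a median of -0.4 kcal/mol, and eight of ten lie between -1.0 kcal/mol and +0.2 kcal/mol: this step lies inside that span. The class's median move, -0.4 kcal/mol, is small: what counts on a next step of this class computed alike is the allowance: the barrier at M06-2X/def2-TZVP with the median added came within 0.6 kcal/mol of the barrier at ωB97M-V/def2-TZVP in eight of ten or more of these steps. This step's own sum, 22.2 kcal/mol, misses its barrier at ωB97M-V/def2-TZVP by 0.4 kcal/mol: within the allowance.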